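Start with the dipole, `C/[N+:1]([CH2-:7])=[CH:2]\C#N`: C2 carries the cyano group, N1 carries a methyl group, and C7 is a plain methylene end. One alkene partner is `CC(=O)O[CH:5]=[CH2:8]`, with the acetoxy group on C5 and a plain methylene end at C8. The other partner is `C[CH:5]=[CH2:8]`, with a methyl group on C5. The acetoxy case as drawn is `C/[N+:1]([CH2-:7])=[CH:2]\C#N.CC(=O)O[CH:5]=[CH2:8]>>CC(=O)O[C@@H:5]1[CH2:7][N:1](C)[C@@H:2](C#N)[CH2:8]1`. Two bonds form, C2-C8 and C7-C5, and the product `CC(=O)O[C@H:5]1[CH2:8][C@H:2](C#N)[N:1](C)[CH2:7]1` is a five-membered ring holding the nitrogen. The methyl case closes the same ring with the same bonds. Both paths here are exo. The one change sits directly on C5, an atom that gains a bond.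

From these structures the forecaster reasoned that the cyano group would pull density from the dipole and make C2 its electrophilic end, and that C7 should stay the nucleophilic end, but this probably has the two ends reversed, since the cyano group stabilizes negative charge on C2 and leaves C7 as the iminium-like end. The forecaster expected the oxygen on C5 to polarize the double bond far more strongly than a methyl group would. That should push density onto C8 and leave C5 more positive. The forecaster judged that the acetoxy group should also add some attractive contact with the dipole. The forecaster thought the methyl group would offer only weak donation. It concluded that the acetoxy member should have the lower barrier, and it guessed how wide the gap would be.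

The level is ωB97M-V/def2-TZVP//B3LYP-D3(BJ)/def2-SVP in the gas phase and the energies are given in electronic energy, unless something else is named; a barrier is counted from the separated molecules. The blind forecast that the acetoxy member would have the lower barrier holds: the barrier in electronic energy above the separated molecules at ωB97M-V/def2-TZVP//B3LYP-D3(BJ)/def2-SVP in the gas phase for the methyl member, 3.2 kcal/mol, is higher than that for the acetoxy member, 1.9 kcal/mol. Turning to the size of the gap, the blind forecast of 2.0 kcal/mol for the gap by which the acetoxy member would lie below the other, both barriers taken in electronic energy above the separated molecules at ωB97M-V/def2-TZVP//B3LYP-D3(BJ)/def2-SVP in the gas phase, came out 0.7 kcal/mol too large, which counts as a hit. Side by side, the barrier in electronic energy above the separated molecules at ωB97M-V/def2-TZVP//B3LYP-D3(BJ)/def2-SVP in the gas phase of the acetoxy member lies 1.3 kcal/mol below that of the methyl member.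

Now for the transition states themselves. For the bonds, the bond orders are of Wiberg's kind, in the IAO basis, at B3LYP-D3(BJ)/def2-SVP. The place to look is the new bond at the changed carbon, C7-C5, along with the overall progress of the two bonds. Here the two members are about the same in the C7-C5 distance, the mean share of their change in bond order that the two forming bonds have made and the synchronicity, all at the transition state.

The other new bond, C2-C8, closes at C8, the atom next to C5. In the calculation, C2-C8 at the transition state of the acetoxy member, 2.42 Å, is shorter than that bond at the transition state of the methyl member, 2.46 Å. Looking inside the acetoxy member, C2-C8 at the transition state of the acetoxy member, 2.42 Å, is longer than C7-C5, 2.33 Å, and C7-C5 and C2-C8 are about equally far along at the transition state of the acetoxy member. Turning to the methyl member, C7-C5 at the transition state of the methyl member, 2.34 Å, is shorter than C2-C8, 2.46 Å, and at the transition state of the methyl member, C7-C5 and C2-C8 are about equally far along. As for the position on the path, the transition state is early in both members.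

Then comes the end of the step, the finished ring: the reaction energy in electronic energy between the separate, relaxed molecules of the two sides at ωB97M-V/def2-TZVP//B3LYP-D3(BJ)/def2-SVP in the gas phase for the acetoxy member, -66.2 kcal/mol, is lower than that for the methyl member, -64.1 kcal/mol. One more view of the barriers remains: the barrier in electronic energy above the separated molecules at B3LYP-D3(BJ)/def2-SVP in the gas phase for the methyl member, 0.3 kcal/mol, is higher than that for the acetoxy member, -1.1 kcal/mol.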